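Let us begin with what stands around the reacting atoms, working from this drawing: `COC(=O)[C:4]1=[CH:5][C@H:2]2[C@@H](Cl)C[C@@H:1]1[O:3][C:6]2=O>>COC(=O)[C:4]1=[CH:1]C[C@H](Cl)[CH:2]=[CH:5]1.O=[C:6]=[O:3]`. On the left, C1 carries the bridging oxygen O3 and is bonded to C4, and C4 holds the ester group. C4 and C5 share the ring double bond, and C5 is bonded to C2. C2 carries C6, the carbonyl carbon of the bridge, and its other ring neighbour is the carbon bearing the chlorine atom. A methylene carbon links that carbon back to C1.

Now we read across the arrow. Two bonds break as drawn, C2-C6 and C1-O3, and the bridge leaves as carbon dioxide, where O3-C6 rises to a double bond. In the ring, C2-C5 rises to a double bond, C4-C1 rises to a double bond, and C5-C4 drops to a single bond. What remains is a six-membered carbon ring with two double bonds, the ester group and the chlorine atom.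

The step drawn here, read from left to right, is a retro-Diels-Alder loss of carbon dioxide from the bicyclic adduct of a 2-pyrone and an alkene.

The saddle point and the minima on both sides are optimised at B3LYP-D3(BJ)/def2-SVP, and every other level here is a single point on those structures. How high is the barrier at each level? What energy separates the two sides? And how large is each shift against the level of the optimisation?

The setting, unless another is named: electronic energy, B3LYP-D3(BJ)/def2-SVP, the gas phase, with a barrier measured from the reactant at its lowest located minimum.

For the loss of carbon dioxide from our bicyclic reactant, the calculation arrives at a barrier that comes to 31.3 kcal/mol in electronic energy above the reactant at its lowest located minimum at B3LYP-D3(BJ)/def2-SVP in the gas phase. Across the whole step we have a reaction energy of -5.2 kcal/mol in electronic energy between the separate, relaxed molecules of the two sides at B3LYP-D3(BJ)/def2-SVP in the gas phase.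

Let us write up M06-2X/6-311+G(d,p) next. On the board goes a barrier that comes to 37.9 kcal/mol in electronic energy above the reactant at its lowest located minimum at M06-2X/6-311+G(d,p)//B3LYP-D3(BJ)/def2-SVP in the gas phase. Beside it we put a reaction energy of -4.5 kcal/mol in electronic energy between the separate, relaxed molecules of the two sides at M06-2X/6-311+G(d,p)//B3LYP-D3(BJ)/def2-SVP in the gas phase. With B3LYP-D3(BJ)/def2-SVP as the reference, M06-2X/6-311+G(d,p)//B3LYP-D3(BJ)/def2-SVP gives a barrier, counted from the reactant at its lowest located minimum, that is 6.6 kcal/mol higher, in electronic energy in the gas phase.

Then we turn to ωB97X-D/6-311+G(d,p). Here the calculation has a barrier that comes to 35.5 kcal/mol in electronic energy above the reactant at its lowest located minimum at ωB97X-D/6-311+G(d,p)//B3LYP-D3(BJ)/def2-SVP in the gas phase. For the two sides we note a reaction energy of -6.6 kcal/mol in electronic energy between the separate, relaxed molecules of the two sides at ωB97X-D/6-311+G(d,p)//B3LYP-D3(BJ)/def2-SVP in the gas phase. With B3LYP-D3(BJ)/def2-SVP as the reference, ωB97X-D/6-311+G(d,p)//B3LYP-D3(BJ)/def2-SVP gives a barrier, counted from the reactant at its lowest located minimum, that is 4.2 kcal/mol higher, in electronic energy in the gas phase.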